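`C=C/[CH:8]=[N+:9](/C)[O-:1].CC(=O)[C:7](C)=[CH2:5]`

Let us start with the ring on the board: the reacting atoms form a ring of five atoms, C8, N9, O1, C7 and C5, and the bonds we care about lie in it. The step as drawn is `C=C/[CH:8]=[N+:9](/C)[O-:1].CC(=O)[C:7](C)=[CH2:5]>>C=C[C@H:8]1[N:9](C)[O:1][C@@:7](C)(C(C)=O)[CH2:5]1`.

The step drawn here, read from left to right, is a 1,3-dipolar cycloaddition of a nitrone to an alkene.

Let us read the left side atom by atom. C8 carries the vinyl group and a hydrogen and is double-bonded to N9. N9 bears a methyl group and the formal positive charge, and O1, attached to N9, bears the formal negative charge. In the other partner, C5 is a methylene end, double-bonded to C7, and C7 carries a methyl group and an acetyl group.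

Now the right side. Two bonds form, C8-C5 and O1-C7, and they close the ring. C8-N9 drops to a single bond, and C5-C7 drops to a single bond. In the drawn ring, C8 keeps the vinyl group, N9 keeps its methyl group, and C7 keeps both its methyl and its acetyl group, while O1 links N9 to C7 and C5 links C7 to C8. We follow the exo path, with the acetyl group as the reference group, in its s-cis form.

We need two conventions on the board. Unless the sentence names something else, read every energy as electronic energy at B3LYP-D3(BJ)/def2-SVP in the gas phase and every barrier as measured from the complex of the two partners. Also, by bond order is meant the Wiberg bond order in the IAO basis.

We now walk along the path from the reactant end, and our eyes go to C8-C5 and O1-C7. 24% into the stretch of the path in which the bonds change, the electronic energy at B3LYP-D3(BJ)/def2-SVP in the gas phase stands at 12.3 kcal/mol above the complex of the two partners; C8-C5 is 2.37 Å long (bond order 0.18), O1-C7 is 2.36 Å long (0.13).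

Where does the transition state lie? The transition state comes at 47% of the stretch of the path in which the bonds change.

What do C8-C5 and O1-C7 look like at that place? 47% into the stretch of the path in which the bonds change, the electronic energy at B3LYP-D3(BJ)/def2-SVP in the gas phase stands at 17.6 kcal/mol above the complex of the two partners; C8-C5 is 2.05 Å long (bond order 0.49), O1-C7 is 2.16 Å long (0.32).

How high is that transition state? The calculation gives a barrier of 17.6 kcal/mol above the complex of the two partners, in electronic energy at B3LYP-D3(BJ)/def2-SVP in the gas phase. Beside it we write a barrier of 20.1 kcal/mol above the complex of the two partners, in electronic energy at ωB97M-V/def2-TZVP//B3LYP-D3(BJ)/def2-SVP in the gas phase.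

And how far along their way are the two forming bonds there? Early or late is judged here by the bond orders: on average the two forming bonds have come 42% of their way at the transition state (early under 40%, late over 60%), which makes it central; the place on the way, in per cent of the stretch, is a second measure. Along the path the bonds change in one stage.

Then we look once more at C8-C5 and O1-C7. 96% into the stretch of the path in which the bonds change, the electronic energy at B3LYP-D3(BJ)/def2-SVP in the gas phase stands at 5.4 kcal/mol below the complex of the two partners; C8-C5 is 1.58 Å long (bond order 0.94), O1-C7 is 1.60 Å long (0.82).

From the point at 96% of that stretch the energy has 6.6 kcal/mol yet to fall to the minimum at the product end of the path. For the step as a whole we write down a -12.0 kcal/mol reaction energy between the minima at the two ends of the path, in electronic energy at B3LYP-D3(BJ)/def2-SVP in the gas phase. On the same geometries the more reliable ωB97M-V/def2-TZVP gives this step a reaction energy of -21.4 kcal/mol.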